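Start with the groups on the reacting atoms in `C[Si](C)(C)[N:8]=[N+:4]=[N-:6].CN(C)[CH:3]=[CH2:9]>>CN(C)[C@H:3]1[N:8]([Si](C)(C)C)[N:4]=[N:6][CH2:9]1`. As drawn, from left to right, this step is a 1,3-dipolar cycloaddition of an azide to an alkene.

What sits on the azide? A trimethylsilyl group, bonded to N8, which is one end of the nitrogen chain N8, N4, N6. N4, in the middle, carries the formal positive charge. N6, at the other end, carries the formal negative charge and has no substituent. And the alkene? It is a vinyl group on the nitrogen of a dimethylamino group. C3 bears that amino nitrogen and one hydrogen, and C9 is a methylene end with two hydrogens.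

Now look at the other side of the arrow. What do you find there? One neutral molecule, with a five-membered ring of three nitrogens and two carbons. Which bonds are new? Two bonds form: N8-C3 joins the silylated nitrogen to the carbon with the amino group, and N6-C9 joins the unsubstituted nitrogen to the methylene carbon. Which double bonds are gone? N8-N4 drops to a single bond, and C3-C9 drops to a single bond. The one double bond of the ring lies between N4 and N6. C3 is drawn as a stereocentre, with its hydrogen, the amino group, N8 and C9 around it.

Electronic energies in the gas phase are used throughout; a reaction energy is the difference between the separate, relaxed molecules of the two sides; one set of geometries, optimised at B3LYP-D3(BJ)/def2-SVP, serves both levels. The reaction energy of this step is -19.8 kcal/mol at B3LYP-D3(BJ)/def2-SVP, -12.8 kcal/mol at B3LYP-D3(BJ)/def2-TZVP: the reaction energy shifts by +7.0 kcal/mol. Within the class, over 636 counted steps, shifts run from +6.1 kcal/mol to +8.1 kcal/mol in eight cases of ten, with a median of +6.8 kcal/mol; this step, one of those counted, lies inside that span. For a further step of this class, add 6.8 kcal/mol to its reaction energy at B3LYP-D3(BJ)/def2-SVP to estimate the one at B3LYP-D3(BJ)/def2-TZVP, give or take 1.3 kcal/mol (how far that span reaches from its median); that margin is on the change of level alone. On this step: -19.8 kcal/mol plus 6.8 kcal/mol gives -13.0 kcal/mol; the value computed at B3LYP-D3(BJ)/def2-TZVP is -12.8 kcal/mol, 0.2 kcal/mol away, inside the margin. For steps of this kind the more reliable ωB97M-V/def2-TZVP puts the reaction energy about 10 kcal/mol lower than B3LYP-D3(BJ)/def2-TZVP does, which would make it about -23 kcal/mol for this step.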